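Notes to self on the cycloaddition of `COC(=O)[N-:6][N+:1](C)=[CH2:7]` with `C[Se][CH:3]=[CH2:8]`.

Start with the bookkeeping of bonds. C7-C8 forms and N6-C3 forms. C7-N1 drops to a single bond, and C8-C3 drops to a single bond. Nothing is cut outright, so the two molecules end up joined in one product, `COC(=O)[N:6]1[N:1](C)[CH2:7][CH2:8][C@H:3]1[Se]C`. The whole thing written out is `COC(=O)[N-:6][N+:1](C)=[CH2:7].C[Se][CH:3]=[CH2:8]>>COC(=O)[N:6]1[N:1](C)[CH2:7][CH2:8][C@H:3]1[Se]C`.

Reading the drawn structures: in the first reactant N1 carries the formal positive charge, a methyl group and the methylene end C7. N6 next to it carries the formal negative charge and the methyl ester carbonyl. In the second reactant C8 is the terminal methylene of the vinyl group and C3 is the carbon holding the methylselanyl group. In the product the ring is five-membered, made of two nitrogens and three carbons. The selenium substituent sits on the carbon next to the acylated nitrogen, and that carbon is now a stereocentre. The calculated transition state is the endo one.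

Questions I want answered while walking the path. Where do the atoms stand near the start of the stretch in which the bonds change, and what is the energy there? Where does the transition state lie on that stretch? How high is the barrier? Do the bonds change in one go or in separate phases? Where does each of the two new bonds reach the midpoint of its change?

Conventions, so I do not mix things up when I reread this: barriers are counted from the complex of the two partners; unless something else is named they are given in electronic energy, in the gas phase, at B3LYP-D3(BJ)/def2-SVP. Also, bond orders are Wiberg bond orders in the IAO basis.

Reactant end. The things to look at are the two gaps between the partners, methylene carbon to methylene carbon and nitrogen to the selenium-bearing carbon. In the calculation, at 3% of the stretch of the path in which the bonds change the electronic energy at B3LYP-D3(BJ)/def2-SVP in the gas phase is 3.6 kcal/mol above the complex of the two partners, with C7-C8 at 2.69 Å (bond order 0.08), N6-C3 at 2.72 Å (0.06).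

Next thing to locate is the top of the profile. On the computed path, the transition state lies at 35% of the stretch of the path in which the bonds change. As a label for it, judged by how far the bond changes have come, the transition state is early. Going from the complex to this saddle point costs a barrier of 8.3 kcal/mol in electronic energy above the complex of the two partners at B3LYP-D3(BJ)/def2-SVP in the gas phase. A single point on the same geometry yields a barrier of 11.0 kcal/mol in electronic energy above the complex of the two partners at ωB97M-V/def2-TZVP//B3LYP-D3(BJ)/def2-SVP in the gas phase.

Now the point beyond the saddle, with the same two gaps and their bond orders to read again. There, at 49% of the stretch of the path in which the bonds change the electronic energy at B3LYP-D3(BJ)/def2-SVP in the gas phase is 6.1 kcal/mol above the complex of the two partners, with C7-C8 at 2.00 Å (bond order 0.59), N6-C3 at 2.30 Å (0.35).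

On the question of phases, along the path the bonds change in one stage.

What remains is the midpoint of each new bond, one at a time. For the carbon-carbon bond, C7-C8 reaches half of its change at 43% of the stretch of the path in which the bonds change. For the nitrogen-carbon bond, N6-C3 reaches half of its change at 62% of that stretch.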